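`C[C:5]1=[C:1](C=O)[C@H:6]2CC[C@@H:4]1[C:7]2=[O:8]>>C[C:5]1=[CH:4]CC[CH:6]=[C:1]1C=O.[C-:7]#[O+:8]`

`C[C:5]1=[C:1](c2ccccc2)[C@@H:6]2CC[C@H:4]1[C:7]2=[O:8]>>C[C:5]1=[CH:4]CC[CH:6]=[C:1]1c1ccccc1.[C-:7]#[O+:8]`

Taken from left to right as drawn, the one reaction is a cheletropic loss of carbon monoxide from a cyclic ketone to a diene and so is the other.

Draw the two out and the skeleton is the same in both. On the left-hand side of each stands a bridged ketone: a six-membered carbon ring with a one-carbon carbonyl bridge across it and a methyl group on the ring alkene. The ring double bond lies between C1 and C5, and the methyl group sits on C5. C4 and C6 are the bridgeheads, each bonded to the carbonyl carbon C7, which carries O8. A chain of two methylene carbons links C4 to C6. On the right-hand side of each stand two molecules: a cyclohexadiene and carbon monoxide, which is made of C7 and O8.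

Between the two sides, C6-C7 breaks and C4-C7 breaks. C6-C1 rises to a double bond, and so does C5-C4. C1-C5 drops to a single bond. C7-O8 rises to a triple bond.

The one group changed is the group on C1: a formyl group in the formyl member, a phenyl group in the phenyl member. On both sides it sits directly on an atom whose bonds change. On the left-hand side, C1 is the alkene carbon next to the bridgehead C6. On the right-hand side, C1 is one end of the C6-C1 double bond and is bonded to C5 of the other double bond.

A reaction energy is, for both members, the difference between the separate, relaxed molecules of the two sides, left-hand side subtracted from right-hand side; what is compared throughout is the electronic reaction energy in the gas phase; lower means more negative or less positive, and a lower member is named only where the two differ by more than 1.0 kcal/mol; the four numbers rest on the structures optimised at B3LYP-D3(BJ)/def2-SVP.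

The reaction energies at M06-2X/def2-TZVP are 6.4 kcal/mol (the formyl member) and 8.3 kcal/mol (the phenyl member); the two differ by 1.9 kcal/mol, with the formyl member the lower.

For the reaction energy at ωB97M-V/def2-TZVP the calculation returns 8.8 kcal/mol for the formyl member and 10.3 kcal/mol for the phenyl member, so that the formyl member lies 1.5 kcal/mol lower.

The difference, the phenyl member's reaction energy less the formyl member's, is itself a reaction energy: that of a formal exchange, the phenyl member's reaction run forwards and the formyl member's run backwards.

The step from M06-2X/def2-TZVP to ωB97M-V/def2-TZVP changes the reaction energy of the formyl member by +2.4 kcal/mol and that of the phenyl member by +2.0 kcal/mol; the difference was +1.9 kcal/mol and becomes +1.5 kcal/mol: a change of 0.4 kcal/mol.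

In this class, where 320 pairs of 264 reactions are counted, the median shift of a reaction energy is 1.8 kcal/mol in size, the median change of a difference 0.3 kcal/mol; eight in ten differences change by 0.5 kcal/mol or less; ranking is possible at M06-2X/def2-TZVP for 173 pairs: at ωB97M-V/def2-TZVP the ranking comes out the same in 154, opposite in none, too close to call in 19; this pair is part of that count.

In the case of one more pair from this class, the difference at M06-2X/def2-TZVP serves as the estimate at ωB97M-V/def2-TZVP, to within 0.5 kcal/mol eight times out of ten; in 154 of the 173 ranked pairs the lower member stays the same; for a single reaction energy the median shift is 1.8 kcal/mol, two times the difference's 0.3 kcal/mol or more; agreement between the two settings is counted; the accuracy of either level is a separate matter.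

In this pair the difference changes by 0.4 kcal/mol, within the rule's 0.5 kcal/mol; at M06-2X/def2-TZVP as at ωB97M-V/def2-TZVP, the lower reaction energy belongs to the formyl member.

How often such an estimate holds was counted on some computed cases of the class; for further cases it may hold less often.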